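Take the reaction as drawn: `C/[N+:2]([CH2-:3])=[CH:4]\C#N.C[N:5]=[CH2:9]>>C[N:2]1[CH2:3][N:5](C)[CH2:9][C@@H:4]1C#N`. In the left-hand molecule, N2 carries a methyl group and the formal positive charge. C3, next to it, is a methylene end with the formal negative charge, and C4, joined to N2 by the double bond, carries one hydrogen and the cyano group. In the imine, N5 carries a methyl group and C9 is a bare methylene end. Two new bonds must form, C4-C9 and C3-N5, and C9-N5 and N2-C4 each drop to a single bond. The product `CN1C[C@H](C#N)N(C)C1` is a ring of five atoms, with the cyano group on a ring carbon and a methyl group on each ring nitrogen. As drawn, from left to right, this step is a 1,3-dipolar cycloaddition of an azomethine ylide to an imine.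

How high is the pass between the two molecules and this ring? And when a chemist quotes that height, which number is meant? One saddle point can be quoted in several kinds of energy, each with its own figure. For a start, here the level is ωB97M-V/def2-TZVP//B3LYP-D3(BJ)/def2-SVP in the gas phase, energies are told in electronic energy and a barrier is measured from the separated molecules, save where something else is named. The exo transition state stands at a 2.4 kcal/mol barrier above the separated molecules, in electronic energy at ωB97M-V/def2-TZVP//B3LYP-D3(BJ)/def2-SVP in the gas phase.

Now the vibrations enter the count. Zero-point energy is the vibrational energy that a molecule keeps even at absolute zero. With it included, the same saddle point stands at a 4.4 kcal/mol barrier above the separated molecules, in electronic energy with zero-point energy at ωB97M-V/def2-TZVP//B3LYP-D3(BJ)/def2-SVP in the gas phase. Seen as a shift, at B3LYP-D3(BJ)/def2-SVP in the gas phase, electronic energy with zero-point energy in place of electronic energy raises the barrier, counted from the separated molecules, by 2.0 kcal/mol. Enthalpy is the next kind on the way, and the climb comes out as a 3.6 kcal/mol barrier above the separated molecules, in enthalpy at ωB97M-V/def2-TZVP//B3LYP-D3(BJ)/def2-SVP in the gas phase. Seen the same way, at B3LYP-D3(BJ)/def2-SVP in the gas phase, enthalpy in place of electronic energy raises the barrier, counted from the separated molecules, by 1.2 kcal/mol.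

Free energy is the kind I plan a reaction with. The calculation arrives at a 16.7 kcal/mol barrier above the separated molecules, in free energy (harmonic, 1 atm) at ωB97M-V/def2-TZVP//B3LYP-D3(BJ)/def2-SVP in the gas phase. As a shift, at B3LYP-D3(BJ)/def2-SVP in the gas phase, free energy (harmonic, 1 atm) in place of electronic energy raises the barrier, counted from the separated molecules, by 14.3 kcal/mol. With the low modes after Grimme, the saddle point stands at a 16.9 kcal/mol barrier above the separated molecules, in free energy (low modes after Grimme, 1 atm) at ωB97M-V/def2-TZVP//B3LYP-D3(BJ)/def2-SVP in the gas phase. With the standard state taken as molar, the harmonic figure is a 14.8 kcal/mol barrier above the separated molecules, in free energy (harmonic, 1 M) at ωB97M-V/def2-TZVP//B3LYP-D3(BJ)/def2-SVP in the gas phase. With both choices made, the figure is a 15.0 kcal/mol barrier above the separated molecules, in free energy (low modes after Grimme, 1 M) at ωB97M-V/def2-TZVP//B3LYP-D3(BJ)/def2-SVP in the gas phase.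

That leaves the ring itself. The step has a reaction energy that comes to -36.2 kcal/mol between the minima at the two ends of the path, in electronic energy at B3LYP-D3(BJ)/def2-SVP in the gas phase. It has a reaction energy that comes to -46.3 kcal/mol between the minima at the two ends of the path, in electronic energy at ωB97M-V/def2-TZVP//B3LYP-D3(BJ)/def2-SVP in the gas phase.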